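`C/[CH:6]=[CH:5]/[CH:8]=O`

C6-H8 has to be made and C8-H8 has to be broken, and you can read both off the reaction as drawn: `C/[CH:6]=[CH:5]/[CH:8]=O>>C[CH2:6][CH:5]=[C:8]=O`. A class here gathers steps in which the same bonds change; in this step a carbon-hydrogen bond forms, a carbon-hydrogen bond breaks, a carbon-carbon single bond becomes a double bond and a carbon-carbon double bond becomes a single bond; its fellow members are steps that start from one molecule, from a public data set, recomputed here. Membership goes by the changing bonds and by which of them share an atom, not by what else the molecule bears; the largest member has 8 non-hydrogen atoms.

What are you looking at? The reactant is crotonaldehyde, a chain of four carbons with a carbon-oxygen double bond at one end. C8 is the aldehyde carbon: it bears the oxygen and H8, and it is joined to C5. C5 bears one hydrogen and is double-bonded to C6. And C6? It bears one hydrogen and the methyl group, and as drawn that methyl group stands trans to C8 across the double bond. Where does H8 go? It moves from C8 to C6, two carbons along the chain: C8-H8 breaks and C6-H8 forms. C8-C5 rises to a double bond, and C5-C6 drops to a single bond. At the saddle point the reacting atoms H8, C8, C5 and C6 form a ring of four atoms. What do you get? The product is ethylketene, in which C8 bears no hydrogen and is double-bonded to both C5 and oxygen, while C6 is now a methylene carbon with the former H8 as one of its two hydrogens.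

The geometries come from B3LYP-D3(BJ)/def2-SVP; the barriers, electronic energies in the gas phase, count from the minimum at the reactant end of the path. This step's barrier reads 73.8 kcal/mol at M06-2X/def2-TZVP and 72.5 kcal/mol at ωB97M-V/def2-TZVP, a move by -1.3 kcal/mol. Among the 194 steps of its class computed alike the median move is -1.3 kcal/mol; between -1.9 kcal/mol and -0.7 kcal/mol lie eight of ten: this step lies inside that span. Take the barrier at M06-2X/def2-TZVP of a next step computed alike and add the median of its class; the barrier at ωB97M-V/def2-TZVP should lie within 0.6 kcal/mol of that: in the class itself that held for eight of ten or more of the steps. For this step the sum of 73.8 kcal/mol and the median is 72.5 kcal/mol; the barrier at ωB97M-V/def2-TZVP is 72.5 kcal/mol, 0.0 kcal/mol away, within the allowance; without the median the distance is 1.3 kcal/mol. This step is one of the 194 steps counted.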